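`Fc1c(F)c(F)c([N:9]=[N+:3]=[N-:7])c(F)c1F.C/[CH:8]=[CH:5]/[N+](=O)[O-]`

Two bonds have to be made here, N9-C8 and N7-C5, nothing on the drawing has to break outright, and C8-C5 and N9-N3 each drop to a single bond. As drawn, the reaction runs `Fc1c(F)c(F)c([N:9]=[N+:3]=[N-:7])c(F)c1F.C/[CH:8]=[CH:5]/[N+](=O)[O-]>>C[C@@H:8]1[N:9](c2c(F)c(F)c(F)c(F)c2F)[N:3]=[N:7][C@H:5]1[N+](=O)[O-]`. As drawn, from left to right, this step is a 1,3-dipolar cycloaddition of an azide to an alkene.

Read the two partners from left to right. The azide chain runs N9, N3, N7, with N9 bonded to an aromatic ring that carries five fluorine atoms and N7 standing free at the open end. In the alkene, C8 carries a methyl group, C5 carries a nitro group, and C8-C5 is the double bond. The product drawn on the right is a ring of five atoms: three nitrogens and two carbons. Reading round it, N9 is bonded to C8, N3 sits between N9 and N7, N7 is bonded to C5, and C5 closes back onto C8. N9 keeps its fluorinated ring, C8 keeps the methyl group, and C5 keeps the nitro group, so the nitro group ends up on the carbon next to N7 and the methyl group on the carbon next to N9. The drawing gives the connectivity and stops there: where the top of the path lies and how high it stands are open questions.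

Now the path itself. What follows is electronic energy at B3LYP-D3(BJ)/def2-SVP in the gas phase, with each barrier counted from the complex of the two partners, wherever nothing else is named. The charges are IAO charges and the bond orders are of Wiberg's kind, in the IAO basis. The pairs to watch are N9 with C8 and N7 with C5, and once 2% of the stretch of the path in which the bonds change lies behind, the electronic energy at B3LYP-D3(BJ)/def2-SVP in the gas phase has come to 9.3 kcal/mol above the complex of the two partners; N9-C8 measures 2.46 Å (bond order 0.07), N7-C5 measures 2.62 Å (0.04).

Where on the way does the transition state lie? The transition state comes at 45% of the stretch of the path in which the bonds change. How high does the path climb at that point? The calculation gives a barrier of 19.3 kcal/mol in electronic energy above the complex of the two partners at B3LYP-D3(BJ)/def2-SVP in the gas phase. Beside it stands a barrier of 22.5 kcal/mol in electronic energy above the complex of the two partners at ωB97M-V/def2-TZVP//B3LYP-D3(BJ)/def2-SVP in the gas phase. How far have the two forming bonds come by then? At the transition state the two forming bonds stand, on average, at 37% of their change in bond order; under 40% counts as early and over 60% as late, so it is early; the per cent of the stretch measures something else, the place on the way. The path has a single stage.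

Past the top, back to N9 with C8 and N7 with C5: once 74% of the stretch of the path in which the bonds change lies behind, the electronic energy at B3LYP-D3(BJ)/def2-SVP in the gas phase has come to 8.9 kcal/mol above the complex of the two partners; N9-C8 measures 1.76 Å (bond order 0.72), N7-C5 measures 1.85 Å (0.71). At 74% of that stretch the path is not yet at its end: the energy there lies 23.2 kcal/mol above the minimum at the product end of the path. The calculation closes with a reaction energy of -14.3 kcal/mol in electronic energy between the minima at the two ends of the path at B3LYP-D3(BJ)/def2-SVP in the gas phase.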